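How high is the barrier to turning the amide axis in each of these drawings? Coordinates and energies were computed with OrbMol v2, which is a neural network potential. An exam answer begins at the drawing, by naming the atoms on the axis and the groups beside them. In each the step is a turn about the carbon-nitrogen bond of an N-aryl amide.

Molecule A is `c1(sccc1)[C:4](=[O:2])[NH:5][c:1]1n[nH]c(c1S(=O)(c1ccccc1)=O)SC`. The carbonyl carbon C4 carries O2 and a thiophene ring, and the amide nitrogen N5 carries H5 and C1 of a pyrazole ring. The ring carbon bonded to C1 bears a phenylsulfonyl group, and the far side of the ring bears a methylthio group. The side of O2 of molecule A is held by C1 at the start and by H5 at the end. The group joined through C1-N5 of molecule A turns as well.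

Molecule B is `[NH:9]([C:11]([C:7](F)(F)F)=[O:10])[c:8]1c(nc(s1)-c1ccccc1)-c1ccccc1`. Here the carbonyl carbon C11 carries O10 and the trifluoromethyl group through C7, and N9 carries H9 and C8 of a thiazole ring. C8 stands between the ring sulfur and a ring carbon bearing a phenyl group, and a second phenyl group sits on the ring carbon between sulfur and nitrogen. The side of O10 of molecule B is held by C8 at the start and by H9 at the end. N9-C8 of molecule B turns as well on the way, and C11-C7 of molecule B turns as well on the way.

Molecule C is `[O:13]=[C:12]([c:16]1ccccc1)[NH:17][c:15]1cc(ccc1C)NC(Nc1cnc(cc1)Cl)=O`. The carbonyl carbon C12 carries O13 and C16 of a phenyl ring, and N17 carries H17 and C15 of a benzene ring. A ring carbon bonded to C15 bears a methyl group, and further round that ring a urea link leads to a chloropyridine ring. At the start C15 of molecule C stands on the side of O13, and at the end H17 does. C15-N17 of molecule C turns as well on the way, and the group joined through C12-C16 of molecule C turns as well.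

How do these barriers rank? Barriers count from the first minimum, as gas-phase electronic energy. The calculation yields a 9.0 kcal/mol barrier for molecule A and a 14.1 kcal/mol barrier for molecule C. It also gives a climb of 20.0 kcal/mol to the saddle point for molecule B. One starting conformer of each molecule was followed.

The bond readings along each axis come next. C4-N5 of molecule A reads 1.45 Å at the transition state, against 1.38 Å at the start and 1.38 Å at the end. C12-N17 of molecule C reads 1.45 Å at the saddle, against 1.37 Å at the start and 1.37 Å at the end. C11-N9 of molecule B reads 1.43 Å in the transition state, against 1.35 Å at the start and 1.36 Å at the end.

The end of each rotation can then be set against its start. The end minus the start of molecule A comes to 0.3 kcal/mol, and the two count as level. Counted from the start, the final form of molecule C is 3.0 kcal/mol higher. Counted from the start, the final form of molecule B is 4.2 kcal/mol higher. A single transition state was computed per molecule, and more may exist.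

The order now follows from the barrier values given above. Ranked by rising barrier: molecule A, molecule C, molecule B. A thiophene ring, a phenyl ring and a trifluoromethyl group sit on the carbonyl carbons in turn. These are different molecules, so a gap in barrier need not come from the axis alone. All of these values come from the same calculation. The potential approximates ωB97M-V with def2-TZVPD.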